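Student: When hydroperoxide anion meets benzyl fluoride, what happens along the way from reactants to products, and how high is the climb?

Let us begin with what is drawn. One partner is `O[O-:9]`, two oxygen atoms joined to each other, one carrying a hydrogen and the other, O9, carrying the formal negative charge. The second partner is `c1ccc([CH2:7][F:4])cc1`. Its reacting carbon, C7, is a methylene group: it bears two hydrogens, the fluorine F4, and a phenyl ring, a six-membered ring of carbons. On the product side we find `O[O:9][CH2:7]c1ccccc1` and `[F-:4]`. Comparing the two sides, O9-C7 forms and C7-F4 breaks; the negative charge that was drawn on O9 ends up drawn on F4. Nothing else in the drawing changes: the ring, the oxygen-oxygen link and the hydroxyl hydrogen stay where they are.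

That leaves several questions. Where on the path does the transition state lie? How do the two changing bonds stand relative to each other there? How high is the barrier? And what does the molecule look like near the product end?

Two conventions are needed for the answers. On bonding, by bond order is meant the Wiberg bond order in the IAO basis. On energies, energies are given in electronic energy at B3LYP-D3(BJ)/ma-def2-SVP (with p functions on hydrogen) in a conductor-like polarizable continuum model of acetonitrile, unless something else is named, and a barrier is counted from the complex of the two partners; the geometries were optimised in that medium too.

Now walk along the path from the reactant end. As for the overall form, along the path the bonds change in one stage. For the location of the saddle point, the transition state lies at 46% of the stretch of the path in which the bonds change, and judged by how far the bond changes have come, the transition state is central. Which of the two bonds at C7 has come further at that point? In the calculation, at the transition state, O9-C7 is less advanced than C7-F4.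

How much energy does it take to get there? The optimised saddle point corresponds to a 12.2 kcal/mol barrier in electronic energy above the complex of the two partners at B3LYP-D3(BJ)/ma-def2-SVP (with p functions on hydrogen) in a conductor-like polarizable continuum model of acetonitrile. A single-point energy on the same geometries yields a 14.3 kcal/mol barrier in electronic energy above the complex of the two partners at ωB97M-V/def2-TZVP//B3LYP-D3(BJ)/ma-def2-SVP (with p functions on hydrogen) in a conductor-like polarizable continuum model of acetonitrile.

Just past the saddle point, look at C7 with its two partners, oxygen on one side and fluorine on the other, and compare the two distances and the two bond orders: at 50% of the stretch of the path in which the bonds change the electronic energy at B3LYP-D3(BJ)/ma-def2-SVP (with p functions on hydrogen) in a conductor-like polarizable continuum model of acetonitrile is 11.9 kcal/mol above the complex of the two partners, with O9-C7 at 2.07 Å (bond order 0.36), C7-F4 at 1.86 Å (0.37).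

From here, keep your eye on the same two contacts. The thing to check near the product end is how close O9 stands to C7, what remains between C7 and F4, and where the energy lies relative to the starting complex. The computed path shows that at 98% of that stretch the energy is -12.1 kcal/mol, with O9-C7 at 1.50 Å (bond order 0.86), C7-F4 at 2.40 Å (0.04).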